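Question: how high is the barrier for the addition of `C=CC#[N+][O-]` to `CO/C=C/C=O`, and what does that number depend on?

Start with the structures as drawn. In `C=C[C:7]#[N+:3][O-:2]` the carbon C7 carries a vinyl group and is triply bonded to N3, which bears a formal positive charge; O2 sits on N3 with a formal negative charge. In `CO/[CH:9]=[CH:1]/C=O` the double bond C9-C1 has a methoxy group on C9 and a formyl group on C1. The product `C=C[C:7]1=[N:3][O:2][C@H:1](C=O)[C@H:9]1OC` contains a ring of five atoms made of C7, N3, O2, C1 and C9. To reach it, C7-C9 forms and O2-C1 forms. The triple bond C7-N3 drops to a double bond, and C9-C1 drops to a single bond. The reacting atoms make a ring of five atoms at the transition state, with the formyl group turned s-cis to the double bond C9-C1.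

What would one expect for the energies from the structures alone? The forecaster reasoned that additions of this kind to an alkene with such substituents cross the saddle point without great cost. It reasoned that the methoxy and formyl groups make the alkene a reasonably suited partner, so the climb should stay small. For the reaction energy, the forecaster argued that two pi bonds are traded for two sigma bonds in an unstressed ring, so the step should release much energy. It thought that this release would be trimmed somewhat by the lost conjugation between the methoxy group, the double bond and the aldehyde.

Now an energy is needed, and with it a convention: unless something else is named, an energy here is an electronic energy at ωB97M-V/def2-TZVP on geometries from B3LYP-D3(BJ)/def2-SVP in the gas phase, and a barrier is counted from the separated molecules. For the height of the saddle point, the blind forecast of 13.0 kcal/mol for the barrier in electronic energy above the separated molecules at ωB97M-V/def2-TZVP//B3LYP-D3(BJ)/def2-SVP in the gas phase came out 4.4 kcal/mol too low. On the energy of the whole step, the blind forecast of -39.0 kcal/mol for the reaction energy in electronic energy between the separate, relaxed molecules of the two sides at ωB97M-V/def2-TZVP//B3LYP-D3(BJ)/def2-SVP in the gas phase came out 0.1 kcal/mol too low, which counts as a hit.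

The same geometries can be evaluated with other methods, and the barrier in electronic energy above the separated molecules in the gas phase, always with the saddle point and the minima on both sides as optimised at B3LYP-D3(BJ)/def2-SVP, comes to 11.5 kcal/mol at B3LYP-D3(BJ)/def2-SVP, 10.2 kcal/mol at B3LYP-D3(BJ)/6-31G(d), 16.0 kcal/mol at B3LYP-D3(BJ)/def2-TZVP, 11.5 kcal/mol at PBE0-D3(BJ)/def2-SVP and 17.4 kcal/mol at ωB97M-V/def2-TZVP. Against the method of the geometry itself, each change has its own size. With the other small basis, going from B3LYP-D3(BJ)/def2-SVP to B3LYP-D3(BJ)/6-31G(d)//B3LYP-D3(BJ)/def2-SVP, in electronic energy in the gas phase, lowers the barrier, counted from the separated molecules, by 1.3 kcal/mol. With the triple-zeta basis, going from B3LYP-D3(BJ)/def2-SVP to B3LYP-D3(BJ)/def2-TZVP//B3LYP-D3(BJ)/def2-SVP, in electronic energy in the gas phase, raises the barrier, counted from the separated molecules, by 4.5 kcal/mol. With the other functional, going from B3LYP-D3(BJ)/def2-SVP to PBE0-D3(BJ)/def2-SVP//B3LYP-D3(BJ)/def2-SVP, in electronic energy in the gas phase, moves the barrier, counted from the separated molecules, by 0.1 kcal/mol, which counts as about the same.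

Next comes the medium. For toluene, going from the gas phase to a conductor-like polarizable continuum model of toluene at B3LYP-D3(BJ)/def2-SVP, in electronic energy, raises the barrier, counted from the separated molecules, by 1.7 kcal/mol, and going from the gas phase to the SMD (solvation model based on density) continuum model of toluene at B3LYP-D3(BJ)/def2-SVP, in electronic energy, raises the barrier, counted from the separated molecules, by 2.3 kcal/mol. For acetonitrile, going from the gas phase to a conductor-like polarizable continuum model of acetonitrile at B3LYP-D3(BJ)/def2-SVP, in electronic energy, raises the barrier, counted from the separated molecules, by 3.3 kcal/mol, and going from the gas phase to the SMD (solvation model based on density) continuum model of acetonitrile at B3LYP-D3(BJ)/def2-SVP, in electronic energy, raises the barrier, counted from the separated molecules, by 2.9 kcal/mol.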